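I start with the drawing. `O=C1CC/[N+:3](=[CH:2]/C2CC2)[N-:5]1.[CH2:6]=[O:4]>>O=C1CC[N:3]2[C@@H:2](C3CC3)[CH2:6][O:4][N:5]12`

The first reactant is built on a five-membered ring. That ring holds a carbonyl group and two methylene groups. N3 and N5 are neighbours in it. N5 bears the formal minus charge and is bonded to the carbonyl carbon. N3 bears the formal plus charge and has a double bond out of the ring to C2. C2 carries a cyclopropyl ring and one hydrogen. The partner is formaldehyde, with C6 doubly bonded to O4. Its carbon carries two hydrogens and nothing else.

Now the bonds. C2-C6 forms. N5-O4 forms. C2-N3 drops to a single bond, and C6-O4 drops to a single bond. A second five-membered ring closes in the product, so I am looking at a bicycle with N3 and N5 shared by both rings.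

As drawn, from left to right, this step is a 1,3-dipolar cycloaddition of an azomethine imine to a carbonyl group.

This way round is one of two ways in which these two partners could add; calculation alone does not settle which way such partners take in an experiment.

So what is the barrier of this step? One saddle point, but which kind of energy do I quote? And from which zero do I count? I fix my reference before anything else: unless something else is named, barriers are counted from the separated molecules and given in electronic energy, in the gas phase, at ωB97M-V/def2-TZVP//B3LYP-D3(BJ)/def2-SVP.

I begin with the bare electronic energy, and the calculation gives a barrier that comes to 18.9 kcal/mol above the separated molecules, in electronic energy at ωB97M-V/def2-TZVP//B3LYP-D3(BJ)/def2-SVP in the gas phase. I write that down and move on.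

Next I add the zero-point energy, which gives a barrier that comes to 21.3 kcal/mol above the separated molecules, in electronic energy with zero-point energy at ωB97M-V/def2-TZVP//B3LYP-D3(BJ)/def2-SVP in the gas phase.

The enthalpy of activation is the enthalpy difference between the saddle point and the starting point of the count. Here I have a barrier that comes to 20.1 kcal/mol above the separated molecules, in enthalpy at ωB97M-V/def2-TZVP//B3LYP-D3(BJ)/def2-SVP in the gas phase.

Now free energy. I take the plain harmonic treatment and get a barrier that comes to 32.5 kcal/mol above the separated molecules, in free energy (harmonic, 1 atm) at ωB97M-V/def2-TZVP//B3LYP-D3(BJ)/def2-SVP in the gas phase. Treating the low modes after Grimme gives a barrier that comes to 32.9 kcal/mol above the separated molecules, in free energy (low modes after Grimme, 1 atm) at ωB97M-V/def2-TZVP//B3LYP-D3(BJ)/def2-SVP in the gas phase.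

The standard state is the last switch. For the harmonic treatment I now have a barrier that comes to 30.6 kcal/mol above the separated molecules, in free energy (harmonic, 1 M) at ωB97M-V/def2-TZVP//B3LYP-D3(BJ)/def2-SVP in the gas phase. With the Grimme treatment I have a barrier that comes to 31.0 kcal/mol above the separated molecules, in free energy (low modes after Grimme, 1 M) at ωB97M-V/def2-TZVP//B3LYP-D3(BJ)/def2-SVP in the gas phase.

That finishes the kinds of energy. Next comes the zero. The two partners also form a complex, and that minimum is a starting point of its own. From there I get a barrier that comes to 26.7 kcal/mol above the complex of the two partners, in electronic energy at ωB97M-V/def2-TZVP//B3LYP-D3(BJ)/def2-SVP in the gas phase. The enthalpy gives a barrier that comes to 26.5 kcal/mol above the complex of the two partners, in enthalpy at ωB97M-V/def2-TZVP//B3LYP-D3(BJ)/def2-SVP in the gas phase. The harmonic free energy gives a barrier that comes to 32.4 kcal/mol above the complex of the two partners, in free energy (harmonic, 1 atm) at ωB97M-V/def2-TZVP//B3LYP-D3(BJ)/def2-SVP in the gas phase.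

How far apart do the two zeros themselves lie? I check: counted from the complex of the two partners the barrier in electronic energy at B3LYP-D3(BJ)/def2-SVP in the gas phase is 8.7 kcal/mol higher than counted from the separated molecules. The depth of the complex is no sharp number here: in a double-zeta basis close partners borrow each other's basis functions, and that lowers both the complex and the transition state by a few kcal/mol against the separated molecules.

Where does the step lead? I go to the far end of the path.

The step has a reaction energy of 21.8 kcal/mol between the minima at the two ends of the path, in electronic energy at B3LYP-D3(BJ)/def2-SVP in the gas phase.

The path shows a reaction energy of 14.3 kcal/mol between the minima at the two ends of the path, in electronic energy at ωB97M-V/def2-TZVP//B3LYP-D3(BJ)/def2-SVP in the gas phase.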